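Notes to self. Bonds to account for in `CO[C:8]1=[C:3](Cl)[CH2:4][O:7][C:1](=O)[CH2:9]1>>CO[C:8]([C:3](Cl)=[CH2:4])=[CH2:9].O=[C:1]=[O:7]`: C9-C1 and C4-O7 break, and no new bond joins atoms that were apart.

The step drawn here, read from left to right, is a retro-hetero-Diels-Alder loss of carbon dioxide from a 3,6-dihydro-2-pyranone to a diene.

The reactant is a six-membered ring of five carbons and one oxygen, running C8, C3, C4, O7, C1, C9 and closing back to C8. C8 carries a methoxy group and C3 a chlorine atom, and these two carbons share the ring's double bond. C4 is a methylene carbon bonded to O7. C9 is a methylene carbon between C8 and C1. C1 and O7 belong to the ring's ester group, with the carbonyl oxygen on C1.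

Carbon dioxide is C1 with O7 and the carbonyl oxygen, and in it O7-C1 rises to a double bond. In the open-chain diene, the carbon chain runs C9, C8, C3, C4, with methylene ends at C9 and C4. There C8-C3 drops to a single bond, while C9-C8 and C3-C4 each rise to a double bond.

Nothing was optimised in a solvent model: the gas-phase geometries are kept, and the energy in such a model is computed on them as they are; barriers are told in electronic energy, at B3LYP-D3(BJ)/def2-SVP; the zero of every barrier is the reactant at its lowest located minimum.

For this step a barrier of 32.5 kcal/mol in the gas phase stands beside one of 27.0 kcal/mol in a conductor-like polarizable continuum model of acetonitrile; that makes a shift of -5.5 kcal/mol.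

Among the steps counted for the class, 493 in all, the barrier shifts by a median of -2.4 kcal/mol, in eight of ten steps by -4.2 kcal/mol to -0.8 kcal/mol; this step belongs to those counted and lies below that span.

As for a further step of this class, its barrier in the gas phase less 2.4 kcal/mol stands for the one in the conductor-like model of acetonitrile; the margin on that is 1.8 kcal/mol (so far does the span reach from its median); the margin speaks of the shift alone and leaves open whether the continuum model is right; at 1.8 kcal/mol the margin is over half of the median's 2.4 kcal/mol: the rule says which way the barrier shifts rather than how far.

Worked through for this step, 32.5 kcal/mol less 2.4 kcal/mol equals 30.1 kcal/mol, while the conductor-like model of acetonitrile gives 27.0 kcal/mol, so that 3.1 kcal/mol lies between the two, outside the margin; the barrier in the gas phase, left as it is, lies 5.5 kcal/mol from the value computed in the conductor-like model of acetonitrile.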